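Every bond present at the start is still present at the end of the step under discussion, and the form that departs and the form that arrives are drawn alike. The same holds for both structures treated here. The first is compound P, `Cc1cc[cH:1][c:2](-[c:8]2[c:3]([C:9]#N)ccc([C@H](OCc3ccc(C#N)cc3)c3cncn3C)[cH:10]2)[c:7]1[CH3:6]`, and the second is compound Q, `CCS(=O)(=O)Nc1c[cH:13][c:19](-[c:20]2[cH:11]cc(C#N)[n:16]2[CH3:17])[c:15]([C:12]#N)c1`. Each shows a biaryl-type turn through the plane. At the moving part they are alike in kind: a single bond joins a carbon atom of one aromatic ring to a carbon atom of another, and each ring atom beside that bond meets a partner across it during the turn. They differ in the rings themselves. Compound P has a benzene ring at each end of C8-C2, whereas compound Q has a benzene ring at C19 and a pyrrole ring at C20, with the ring nitrogen N16 beside the axis. OrbMol v2 (a neural network potential) yielded both energies and geometries.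

Take compound P first. Next to the axis of compound P, C3 bears a cyano group, C10 bears a hydrogen, C7 bears a methyl group and C1 bears a hydrogen. Going through the plane brings C3 of compound P past C1 and C10 past C7. Each edge of the passage then pairs one substituent with a hydrogen: the cyano group on one edge, the methyl group on the other. The twist of one ring against the other of compound P is about 60° in the form it leaves, 3° in the transition state and about 60° in the form it reaches. The torsion C3-C8-C2-C7 of compound P measures -176° at the transition state. The two edges can now be read in turn. On the edge where C3 of compound P faces C1, the closest contact at the saddle point is C9···H1 at 2.04 Å. At the transition state, where C10 of compound P meets C7, H10···H6 is down to 1.85 Å. The bond itself and the angle beside it are the remaining places to look. C8-C2 of compound P reads 1.51 Å at the saddle, against 1.49 Å in the form it leaves and 1.49 Å in the form it reaches. The angle C10-C8-C2 of compound P reads 121° in the transition structure, against 120° in the form it leaves and 120° in the form it reaches. Barriers count from the starting form, in gas-phase electronic energy. Passage through the plane carries a barrier of 15.6 kcal/mol for compound P. One starting conformer of each molecule was followed. End minus start of compound P comes to 0.3 kcal/mol, and the two count as level. The potential was trained to match ωB97M-V/def2-TZVPD.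

Compound Q takes the same path with a different ring at one end of the axis. Of the four atoms beside the axis of compound Q, C15 bears a cyano group, C13 bears a hydrogen, N16 bears a methyl group and C11 bears a hydrogen. In the flat form of compound Q N16 lines up with C13, and C11 with C15. Here each edge again pairs one substituent with a hydrogen, and the cyano group and the methyl group again sit on opposite rings, though the methyl group now stands on the ring nitrogen of the pyrrole. The angle between the two ring planes of compound Q moves from about 50° through 0° in the transition state to about 50°. The torsion N16-C20-C19-C15 of compound Q measures 180° in the transition state. The edges are read as before. At the transition state, where N16 of compound Q meets C13, H17···H13 is down to 2.01 Å. At the saddle point, where C11 of compound Q meets C15, H11···C12 is down to 2.26 Å. C20-C19 of compound Q moves from 1.47 Å through 1.48 Å at the saddle to 1.47 Å. The angle N16-C20-C19 of compound Q reads 125° at the saddle point, against 123° in the form it leaves and 123° in the form it reaches. The passage here requires a climb of 6.4 kcal/mol to the saddle point for compound Q. The end of compound Q lies at 0.1 kcal/mol against the start, which counts as level. One transition state was computed for each molecule, and more may exist. With those limits stated, the two barriers can be set side by side. From compound Q to compound P the barrier goes up by 9.2 kcal/mol. Away from the axis, compound P carries a second methyl group beside C7, and its other ring bears a carbon linked to a methylimidazole ring and, through an ether oxygen, to a cyanobenzyl group; compound Q carries a cyano group on its pyrrole ring and an ethylsulfonylamino group on its benzene ring. The molecules differ in more than the groups beside the axis.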